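Take the reactant, `[H]/N=[C:4](\[CH:5]=N\[H])[CH:6](C)[C:3](N)=O`, and read off what sits on its reacting atoms. C4 bears a double bond to an imine nitrogen. Its neighbour C5 is a second imine carbon, with one hydrogen and its own double bond to nitrogen. Its other neighbour, C6, carries a methyl group and one hydrogen. C3, joined to C6, is the carbon of a primary amide, with its oxygen and its amino group. The whole step as drawn is `[H]/N=[C:4](\[CH:5]=N\[H])[CH:6](C)[C:3](N)=O>>C[CH:6]=[C:4]=N.[H]/N=[CH:5]/[C:3](N)=O`. A class means here the same pattern of bonds that form, break or change their order, between the same elements; its members are steps of two public data sets, computed anew.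

What do you have on the left? One molecule, built on a chain of four carbons that runs C5, C4, C6, C3, with the methyl group as a branch on C6. One end of that chain is an imine carbon and the other an amide carbon. And on the right? Two molecules. Which bonds change? Four, and you can name each of them. C3-C5 forms, joining the two ends of the chain. C6-C3 breaks. C4-C5 breaks. C6-C4 rises to a double bond. At the saddle point the reacting atoms C3, C4, C5 and C6 form a ring of four atoms.

What does each fragment carry away? C4 and C6 end up in `C[CH:6]=[C:4]=N`, a ketenimine: C4 now has double bonds to C6 and to its nitrogen. C3 and C5 end up in `[H]/N=[CH:5]/[C:3](N)=O`, where the imine carbon C5 now bears the amide carbon C3. No hydrogen changes its place in this step.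

Counted from the minimum at the reactant end of the path: electronic energies, gas phase, geometries from B3LYP-D3(BJ)/def2-SVP throughout. The barrier of this step: 97.4 kcal/mol at M06-2X/def2-TZVP; 97.8 kcal/mol at ωB97M-V/def2-TZVP; the move, +0.4 kcal/mol. That move has a median of +0.6 kcal/mol in its class (413 steps computed alike) and runs from -0.9 kcal/mol to +1.7 kcal/mol in eight of ten: this step lies inside that span. The barrier at M06-2X/def2-TZVP with the class's median added came within 1.5 kcal/mol of the barrier at ωB97M-V/def2-TZVP in eight of ten or more of these steps: allow for as much on a next step of the class. For this step the sum is 98.0 kcal/mol and the barrier at ωB97M-V/def2-TZVP 97.8 kcal/mol: 0.2 kcal/mol apart, within the allowance; with nothing added the two barriers lie 0.4 kcal/mol apart; this step is itself among the 413 steps counted.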